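I read the drawing before anything else: `F/[CH:8]=[CH:3]\[O:5][CH2:7][C:4]#[CH:2]>>F[C@@H:8]([CH:2]=[C:4]=[CH2:7])[CH:3]=[O:5]`. C8 carries the fluorine and one hydrogen. C3 is its double-bond partner, and C3 carries O5. O5 links through the methylene carbon C7 to C4. C4 is triple-bonded to the terminal carbon C2. On the right, C8 still bears the fluorine and is joined to both C2 and C3. C3 and O5 now make an aldehyde, and C2, C4 and C7 make an allene.

So I can name the changes. C8-C2 forms. O5-C7 breaks. C8-C3 drops to a single bond, and C4-C2 drops from a triple to a double bond. C3-O5 rises to a double bond, and so does C7-C4. Counting from C8 along the chain to C2 I pass C3, O5, C7 and C4, so the ring of reacting atoms has six members.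

The step drawn here, read from left to right, is a propargyl Claisen-type [3,3]-sigmatropic rearrangement to an allene.

Now the expectations, which are the forecaster's. From these structures one would expect the fluorine on C8 to raise the barrier slightly. The forecaster reasoned that a propargyl system should need a little more than an allyl analogue. The forecaster expected C8-C2 to change before O5-C7. It reasoned that O5-C7 was a strong bond, which is probably mistaken: this propargylic C-O bond of an enol ether is a relatively weak one. The forecaster judged that the drive toward the allenyl aldehyde would leave the transition state central. It concluded that the path would run in one stage.

I leave the expectations there and walk the path. My terms come next. Unless something else is named, an energy here is an electronic energy at B3LYP-D3(BJ)/def2-SVP in the gas phase, and a barrier is counted from the minimum at the reactant end of the path. The bond orders are of Wiberg's kind, in the IAO basis.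

I look at C8-C2 and O5-C7 here. At 26% of the stretch of the path in which the bonds change the electronic energy at B3LYP-D3(BJ)/def2-SVP in the gas phase is 25.6 kcal/mol above the minimum at the reactant end of the path, with C8-C2 at 2.37 Å (bond order 0.17), O5-C7 at 1.71 Å (0.66).

Where does the transition state lie? The transition state comes at 39% of the stretch of the path in which the bonds change. The blind forecast that the transition state would be central does not hold: judged by how far the bond changes have come at the transition state, 39% on average (under 40% early, over 60% late), the transition state is early; the per cent of the stretch says where it lies on the way, which is another measure.

How high is it? The calculation gives a barrier of 31.6 kcal/mol in electronic energy above the minimum at the reactant end of the path at ωB97M-V/def2-TZVP//B3LYP-D3(BJ)/def2-SVP in the gas phase. The path's own figure is a barrier of 28.0 kcal/mol in electronic energy above the minimum at the reactant end of the path at B3LYP-D3(BJ)/def2-SVP in the gas phase. The blind forecast of 31.0 kcal/mol for the barrier in electronic energy above the minimum at the reactant end of the path at B3LYP-D3(BJ)/def2-SVP in the gas phase came out 3.0 kcal/mol too high.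

Do C8-C2 and O5-C7 change together or one after the other? C8-C2 reaches half of its change at 54% of the stretch of the path in which the bonds change, and O5-C7 reaches half of its change at 41% of that stretch. The blind forecast that C8-C2 would change before O5-C7 along the path has the numbers leaning against it: they put O5-C7 ahead, though not by enough on every measure for a firm call.

And the number of stages? The forecast that the path would run in one stage holds: along the path the bonds change in one stage.

I read C8-C2 and O5-C7 again. At 97% of the stretch of the path in which the bonds change the electronic energy at B3LYP-D3(BJ)/def2-SVP in the gas phase is 5.0 kcal/mol below the minimum at the reactant end of the path, with C8-C2 at 1.58 Å (bond order 0.92), O5-C7 at 2.32 Å (0.05).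

The point at 97% of that stretch is not the path's end: its energy stands 18.3 kcal/mol above the minimum at the product end of the path. The step has a reaction energy of -23.3 kcal/mol in electronic energy between the minima at the two ends of the path at B3LYP-D3(BJ)/def2-SVP in the gas phase.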